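What is the barrier of the step `C[Si](C)(C)C[N+:8]([BH3-:1])=[CH2:2]>>C[Si](C)(C)C[N:8]([BH2:1])[CH3:2]`, and how many numbers can carry that name for one and the same saddle point? H1-C2 has to form and B1-H1 has to break. B1 and C2 both stand on N8, so H1 moves from one neighbour of N8 to the other. C2-N8 drops to a single bond. In the reactant N8 bears a formal positive charge and B1 a formal negative charge, and the product `BN(C)C[Si](C)(C)C` bears neither.

The step drawn here, read from left to right, is a hydride shift from boron to carbon in the Lewis adduct of a borane and an imine. The step starts from the Lewis adduct of the borane and the imine, and the B-N bond stays; this calculation treats that adduct alone, in the gas phase.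

Three questions are open. How high is the saddle point of this step? How does that figure respond as terms are added to the bare electronic energy? From which minimum is it counted? For the answer, energies are given in electronic energy at ωB97M-V/def2-TZVP//B3LYP-D3(BJ)/def2-SVP in the gas phase, unless something else is named, and a barrier is counted from the reactant at its lowest located minimum.

The electronic energy comes first, and the calculation finds a barrier of 29.8 kcal/mol in electronic energy above the reactant at its lowest located minimum at ωB97M-V/def2-TZVP//B3LYP-D3(BJ)/def2-SVP in the gas phase. Zero-point energy is the next term to bring in. Going from electronic energy to electronic energy with zero-point energy at B3LYP-D3(BJ)/def2-SVP in the gas phase lowers the barrier, counted from the reactant at its lowest located minimum, by 1.7 kcal/mol. The saddle point then carries a barrier of 28.1 kcal/mol in electronic energy with zero-point energy above the reactant at its lowest located minimum at ωB97M-V/def2-TZVP//B3LYP-D3(BJ)/def2-SVP in the gas phase. Enthalpy comes next, with a barrier of 28.0 kcal/mol in enthalpy above the reactant at its lowest located minimum at ωB97M-V/def2-TZVP//B3LYP-D3(BJ)/def2-SVP in the gas phase.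

The free energy of activation is the difference in Gibbs free energy between the saddle point and the reactant, and it is the quantity that enters a rate expression. Going from electronic energy to free energy (harmonic, 1 atm) at B3LYP-D3(BJ)/def2-SVP in the gas phase lowers the barrier, counted from the reactant at its lowest located minimum, by 1.8 kcal/mol. On this footing the step has a barrier of 28.0 kcal/mol in free energy (harmonic, 1 atm) above the reactant at its lowest located minimum at ωB97M-V/def2-TZVP//B3LYP-D3(BJ)/def2-SVP in the gas phase. Treating the low modes after Grimme gives a barrier of 28.0 kcal/mol in free energy (low modes after Grimme, 1 atm) above the reactant at its lowest located minimum at ωB97M-V/def2-TZVP//B3LYP-D3(BJ)/def2-SVP in the gas phase.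

The standard state is the last choice among the kinds of energy. With the harmonic modes, the change of standard state gives a barrier of 28.0 kcal/mol in free energy (harmonic, 1 M) above the reactant at its lowest located minimum at ωB97M-V/def2-TZVP//B3LYP-D3(BJ)/def2-SVP in the gas phase. With the low modes after Grimme, it gives a barrier of 28.0 kcal/mol in free energy (low modes after Grimme, 1 M) above the reactant at its lowest located minimum at ωB97M-V/def2-TZVP//B3LYP-D3(BJ)/def2-SVP in the gas phase.

Now the starting point of the count. All the barriers so far start from the reactant at its lowest located minimum. The minimum at the reactant end of the path is a starting point of its own, and from there the calculation has a barrier of 29.8 kcal/mol in electronic energy above the minimum at the reactant end of the path at ωB97M-V/def2-TZVP//B3LYP-D3(BJ)/def2-SVP in the gas phase.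

Where does the step lead? The geometry level has a reaction energy in electronic energy between the minima at the two ends of the path at B3LYP-D3(BJ)/def2-SVP in the gas phase that comes to -26.2 kcal/mol. The step has a reaction energy in electronic energy between the minima at the two ends of the path at ωB97M-V/def2-TZVP//B3LYP-D3(BJ)/def2-SVP in the gas phase that comes to -26.3 kcal/mol.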